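`COC[C:1](C1CCC1)=[O+:2][BH3-:7]`

The bonds to make and break are H7-C1 and B7-H7 in this reaction: `COC[C:1](C1CCC1)=[O+:2][BH3-:7]>>COC[C@@H:1](C1CCC1)[O:2][BH2:7]`. As drawn, from left to right, this step is a hydride shift from boron to carbon in the Lewis adduct of a borane and a carbonyl compound. The reactant is one molecule. Its carbonyl carbon, C1, has three neighbours: O2 and the attaching carbons of two groups, a methoxymethyl chain and a cyclobutyl group. C1 is double-bonded to O2, and O2 is drawn with a formal plus charge. O2 is also bonded to B7, which is drawn with a formal minus charge and holds three hydrogens. One of those three hydrogens is named H7, though none of them carries a label in the drawing. The plus on O2 and the minus on B7 cancel, and the molecule is neutral overall. The cyclobutyl group is a ring of four carbons. The methoxymethyl chain has an ether oxygen between a methylene and a methyl group. Neither group holds a labelled atom, and every bond in them is the same on both sides of the arrow. The atoms that react are C1, O2, B7 and H7. C1 and B7 are bonded to each other on neither side, and O2 links them throughout. H7 is bonded to B7 on the left and to C1 on the right: B7-H7 breaks and H7-C1 forms. In the same step, C1-O2 drops to a single bond. In the product, C1 bears the former H7, O2 and the two unchanged groups, four different substituents, and it is drawn with a defined handedness. O2 joins C1 to B7, which holds two hydrogens, and both of these atoms are drawn neutral. Counted from the reactant at its lowest located minimum; in this class one molecule passes through the saddle point; all at B3LYP-D3(BJ)/def2-SVP in the gas phase, the geometries and harmonic frequencies too. The energy that vibrations keep at absolute zero, the zero-point energy, differs between starting point and saddle point: that difference is added. A correction of -1.1 kcal/mol leads from 17.0 kcal/mol in electronic energy to 15.9 kcal/mol with zero-point energy. 177 reactions of the class are counted: their median correction is -0.9 kcal/mol, and four of five run from -1.2 kcal/mol to -0.7 kcal/mol. Taking 0.9 kcal/mol off the electronic barrier of each of these reactions gave the one with zero-point energy to within 0.3 kcal/mol in at least four cases in five: the margin to keep. What the median correction gives here, 16.1 kcal/mol, misses the computed 15.9 kcal/mol by 0.2 kcal/mol: inside the margin.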